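How far apart do the exo and endo paths stand when `COc1cccc(C2=C(C)C[S@@](=O)OC2)c1` gives up sulfur dioxide?

Start with the atoms. With labels, the reaction reads `COc1cccc([C:4]2=[C:8](C)[CH2:5][S@@:1](=O)[O:3][CH2:9]2)c1>>COc1cccc([C:4]([C:8](C)=[CH2:5])=[CH2:9])c1.O=[S:1]=[O:3]`. The ring of the starting molecule holds six atoms: S1, O3, C9, C4, C8 and C5. C4 and C8 share the ring's double bond. C4 carries the benzene ring with its methoxy group, and C8 carries a methyl group. S1 has a second oxygen outside the ring. C5 and C9 are methylene carbons, C5 joined to sulfur and C9 joined to oxygen.

What has to change on the way to the products? C5-S1 breaks and C9-O3 breaks. That frees a unit of S1 and its two oxygens, and O3-S1 rises to a double bond. In the carbon chain, C5-C8 rises to a double bond, C4-C9 rises to a double bond, and C8-C4 drops to a single bond. What remains is the diene `C=C(C)C(=C)c1cccc(OC)c1`, beside `O=S=O`.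

So where is the fork? It lies in the shape of the transition state alone. Both paths start from the one structure, change the same bonds and reach the same two molecules. At each transition state the reacting atoms form a ring of six atoms: one is exo, the other endo. Three things stay open. How long are the two breaking bonds at each saddle point? How far have they come? What barrier does each path have?

Take the exo path. The bond orders are of Wiberg's kind, in the IAO basis, at B3LYP-D3(BJ)/def2-SVP. Its saddle point shows C5-S1 at 2.31 Å and C9-O3 at 1.97 Å at the exo transition state. On this path, C5-S1 has made 53% of its change in bond order, and C9-O3 has made 57% of its change in bond order.

The endo path comes next, with the same two bonds in play. Its saddle point shows C5-S1 at 2.20 Å and C9-O3 at 2.01 Å at the endo transition state. Here, C5-S1 has made 47% of its change in bond order, and C9-O3 has made 59% of its change in bond order.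

Now the energies, and with them the convention: energies are given in electronic energy at ωB97M-V/def2-TZVP//B3LYP-D3(BJ)/def2-SVP in the gas phase, unless something else is named, and a barrier is counted from the reactant at its lowest located minimum. Do the two paths end at one height? The reaction energy in electronic energy between the separate, relaxed molecules of the two sides at ωB97M-V/def2-TZVP//B3LYP-D3(BJ)/def2-SVP in the gas phase on the exo path, 10.8 kcal/mol, and that on the endo path, 10.8 kcal/mol, are about the same.

How high does each transition state stand? From the exo path to the endo path the barrier in electronic energy above the reactant at its lowest located minimum at ωB97M-V/def2-TZVP//B3LYP-D3(BJ)/def2-SVP in the gas phase goes down by 4.8 kcal/mol, from 26.8 kcal/mol to 22.0 kcal/mol. The endo path is favoured over the exo path, of the paths computed. A second pair of barriers stands beside these: the barrier in electronic energy above the reactant at its lowest located minimum at B3LYP-D3(BJ)/def2-SVP in the gas phase on the endo path, 16.9 kcal/mol, is lower than that on the exo path, 21.5 kcal/mol.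

Where do the two saddle points differ in structure? Take the bond between sulfur and carbon. C5-S1 at the endo transition state, 2.20 Å, is shorter than that bond at the exo transition state, 2.31 Å, and the share of its change in bond order that C5-S1 has made at the exo transition state, 53%, is larger than that at the endo transition state, 47%.

What about the bond between oxygen and carbon? C9-O3 at the endo transition state, 2.01 Å, is longer than that bond at the exo transition state, 1.97 Å, and the share of its change in bond order that C9-O3 has made at the exo transition state, 57%, and that at the endo transition state, 59%, are about the same.

And where on the path does each saddle point stand? The transition state is central in both paths.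

Does the barrier go along with the C5-S1 distance at the transition state?

In this pair the lower barrier in electronic energy above the reactant at its lowest located minimum at ωB97M-V/def2-TZVP//B3LYP-D3(BJ)/def2-SVP in the gas phase goes with the shorter C5-S1 distance at the transition state.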